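Let us put `C[C:6]1([N+:5]#[C-:3])CC1CO` on the board and read what is there. C6 is a carbon of a three-membered ring. It carries a methyl group, the isocyano group through N5, and two ring bonds. One of its ring neighbours is a plain methylene, the other bears a hydroxymethyl group. N5 is drawn with a positive formal charge and the terminal C3 with a negative one. On the other side of the arrow we have `C[C:6]1([C:3]#[N:5])CC1CO`. The ring, the methyl group and the hydroxymethyl group stand as they were, and the two-atom unit now hangs on C6 by its carbon end, with the formal charges gone.

So the bookkeeping is short. C6-N5 breaks and C6-C3 forms, while the triple bond between C3 and N5 is drawn triple on both sides. The whole event is `C[C:6]1([N+:5]#[C-:3])CC1CO>>C[C:6]1([C:3]#[N:5])CC1CO`, and nothing outside these three atoms changes its partners.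

Now we need energies, and with them a convention: the level is B3LYP-D3(BJ)/def2-SVP in the gas phase and the energies are given in electronic energy, unless something else is named; a barrier is counted from the minimum at the reactant end of the path. The saddle point and the minima on both sides of it were optimised at this level, and each of the other levels we look at is a single point on those structures.

What do we want to know? How high is the climb from the isocyanide to the saddle point? And how far does that number differ when we take the same structures to another level? We leave both open and let the calculations speak, shifts before absolute values.

We begin by taking away the dispersion term and keeping everything else: in electronic energy in the gas phase, the change from B3LYP-D3(BJ)/def2-SVP to B3LYP/def2-SVP//B3LYP-D3(BJ)/def2-SVP moves the barrier, counted from the minimum at the reactant end of the path, by 0.4 kcal/mol, which counts as about the same. Next we turn to another functional with a triple-zeta basis set, where in electronic energy in the gas phase, the change from B3LYP-D3(BJ)/def2-SVP to M06-2X/def2-TZVP//B3LYP-D3(BJ)/def2-SVP lowers the barrier, counted from the minimum at the reactant end of the path, by 3.7 kcal/mol. Then comes the range-separated one with that same triple-zeta basis set, and there in electronic energy in the gas phase, the change from B3LYP-D3(BJ)/def2-SVP to ωB97M-V/def2-TZVP//B3LYP-D3(BJ)/def2-SVP lowers the barrier, counted from the minimum at the reactant end of the path, by 4.9 kcal/mol.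

With the shifts on the board we can write the barriers beside them. For this one saddle point, keeping the structures of the saddle point and of the minima on both sides as B3LYP-D3(BJ)/def2-SVP gave them, the barrier in electronic energy above the minimum at the reactant end of the path in the gas phase is 44.2 kcal/mol at B3LYP-D3(BJ)/def2-SVP, 44.6 kcal/mol at B3LYP/def2-SVP, 40.5 kcal/mol at M06-2X/def2-TZVP and 39.3 kcal/mol at ωB97M-V/def2-TZVP.

That leaves the other end of the path. What does the swap of N5 for C3 on the ring carbon come to between the two minima? At the geometry's own level the calculation finds a -19.5 kcal/mol reaction energy in electronic energy between the minima at the two ends of the path at B3LYP-D3(BJ)/def2-SVP in the gas phase. Leaving the dispersion term out, we get a -19.7 kcal/mol reaction energy in electronic energy between the minima at the two ends of the path at B3LYP/def2-SVP//B3LYP-D3(BJ)/def2-SVP in the gas phase. The third level in our order yields a -19.9 kcal/mol reaction energy in electronic energy between the minima at the two ends of the path at M06-2X/def2-TZVP//B3LYP-D3(BJ)/def2-SVP in the gas phase. The fourth entry on the board is a -20.0 kcal/mol reaction energy in electronic energy between the minima at the two ends of the path at ωB97M-V/def2-TZVP//B3LYP-D3(BJ)/def2-SVP in the gas phase.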